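`[N-:7]=[N+:3]=[O:1].C[C:6]#[C:8]c1ccc(Cl)cc1`

The ring in which the bonds change has five atoms, O1, N3, N7, C6 and C8, and it stands closed on the right-hand side of this step: `[N-:7]=[N+:3]=[O:1].C[C:6]#[C:8]c1ccc(Cl)cc1>>C[c:6]1[n:7][n:3][o:1][c:8]1-c1ccc(Cl)cc1`. The step drawn here, read from left to right, is a 1,3-dipolar cycloaddition of nitrous oxide to an alkyne. On the left are two separate molecules. One is nitrous oxide, `[N-:7]=[N+:3]=[O:1]`, an open chain of three atoms: O1 at one end, N3 in the middle with a formal positive charge, and N7 at the other end with a formal negative charge. The other is an alkyne, `C[C:6]#[C:8]c1ccc(Cl)cc1`, whose triple bond joins C6 and C8. On the right is one molecule, `C[c:6]1[n:7][n:3][o:1][c:8]1-c1ccc(Cl)cc1`, drawn with no formal charges, and every atom of the left-hand side is found in it. Two bonds are new on the product side: O1-C8 joins the oxygen end of nitrous oxide to one alkyne carbon, and N7-C6 joins the nitrogen end to the other. O1-N3 drops to a single bond. C8-C6, a triple bond in the alkyne, is a ring bond in the product. C8, the carbon that takes the oxygen, carries a para-chlorophenyl group, with its chlorine on the ring carbon opposite the bond to C8. C6, the carbon that takes the nitrogen, carries a methyl group.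

In this class two molecules become one; both reaction energies are differences between the separate, relaxed molecules of the two sides, product side less reactant side; energies, geometries and harmonic frequencies alike come from B3LYP-D3(BJ)/def2-SVP, gas phase. The correction of this step is +3.5 kcal/mol: its reaction energy is -43.6 kcal/mol in electronic energy and -40.1 kcal/mol with zero-point energy. The correction is a change in zero-point energy, the energy that every vibration keeps even at absolute zero: two molecules end as one, so free motion has turned into further vibrations, and the product side holds more zero-point energy. Across all classes, over 22,029 computed steps in which two molecules become one (none larger than 28 non-hydrogen atoms), the median correction is +4.5 kcal/mol, four in five from +3.4 kcal/mol to +5.6 kcal/mol; for a similar step of a class not counted here: add 4.5 kcal/mol to its electronic reaction energy; margin 1.1 kcal/mol. That count is mostly of cycloadditions, though, and a whole class of any kind can lie outside its margin. The 56 steps counted for this class have their median correction at +3.5 kcal/mol, and four in five of the corrections lie between +3.2 kcal/mol and +3.9 kcal/mol; this step's own correction lies inside that range. For a further step of the class: add 3.5 kcal/mol to its electronic reaction energy to obtain the one with zero-point energy; margin 0.4 kcal/mol, that range's farthest reach from its median; a margin here is on the correction alone, not on the reaction energy's own accuracy. On this step, by the count of molecules alone, -43.6 kcal/mol plus 4.5 kcal/mol gives -39.1 kcal/mol, 1.0 kcal/mol from the computed -40.1 kcal/mol: inside the count's margin of 1.1 kcal/mol. The class's rule on this step: -43.6 kcal/mol plus 3.5 kcal/mol gives -40.1 kcal/mol, which is the computed value to the tenth; here the class's rule comes nearer.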